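I begin with `Cc1cccc(C)[c:6]1[N:3]([CH3:4])[C:5](=[O:2])[c:7]1oc(-c2ccccc2Cl)c[cH:1]1`. I start at the far end, at a benzene ring with chlorine on the carbon beside its link. That ring hangs on a furan. I walk across the furan to C7, the ring carbon bonded to the ring oxygen on its other side. C7 carries the carbonyl carbon C5, and C5 holds O2. From C5 I step to N3. N3 bears the methyl carbon C4 and a benzene ring through C6. That ring has a methyl group on each carbon beside C6. I have reached the moving part, C5-N3. The step is a rotation about the carbon-nitrogen bond of an N-aryl amide. I keep one tool for the whole path. Energies and structures are those of OrbMol v2 (a neural network potential).

The drawing leaves me questions. Which group faces O2 at each end? Which way do the groups on N3 lean at the top? Does N3 stay flat? Does C5-N3 stretch? Does the ring on N3 stay put? Does the carbonyl feel the turn, and does the furan follow? How much energy does the turn cost?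

I take the sides first. C4 and C6 trade places: C4 is on the side of O2 in the form it leaves, C6 in the form it reaches. In the form it leaves the torsion O2-C5-N3-C4 is about 0°, at the transition state 63°, in the form it reaches about 170°. In the form it leaves the torsion angle O2-C5-N3-C6 is about -170°, at the saddle point -75°, in the form it reaches about -5°. At the saddle point both groups on N3 lean toward O2, one on each face of the carbonyl plane. The group joined through C6-N3 turns as well.

I go to the bonds and to N3. C5-N3 passes from 1.36 Å in the form it leaves to 1.43 Å at the transition state and to 1.36 Å in the form it reaches. At the saddle point the total of the bond angles around N3 comes to about 345°; it is 359° in the form it leaves and 360° in the form it reaches. C5-O2 runs from 1.22 Å in the form it leaves to 1.21 Å at the transition state and to 1.22 Å in the form it reaches. C5-C7 runs from 1.48 Å through 1.47 Å at the saddle to 1.48 Å. I look along the furan link. In the form it leaves the departure from flat about C5-C7 is about 5°, at the saddle point about 10°, in the form it reaches about 20°.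

I check where my energies come from. OrbMol v2 mimics ωB97M-V in def2-TZVPD. I settle the zero. The scale is gas-phase electronic energy, from the starting minimum, where nothing else is named. The path climbs to a saddle point 21.5 kcal/mol above the start in electronic energy, and I write beside it a barrier of 22.4 kcal/mol in free energy (298 K, one atmosphere, low modes treated after Grimme). The path was followed from a single initial conformer. The step ends 5.2 kcal/mol above its start in electronic energy. In free energy at 298 K the end lies at 5.0 kcal/mol against the start. I also note 16.3 kcal/mol in electronic energy for the reverse step. I keep one limit in view. Only one of the two ways over the top was calculated.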